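The bonds that have to be made and broken stand in the reaction `C[C@:3]1([CH:7]=O)[CH:6]=[CH:2][CH:1]=[C:9]1c1ccc(Cl)cc1>>C[C:3]1=[CH:6][CH:2]=[CH:1][C@@:9]1(c1ccc(Cl)cc1)[CH:7]=O`: C7-C9 forms and C7-C3 breaks. The step drawn here, read from left to right, is a [1,5]-sigmatropic shift of an acyl group around a cyclopentadiene ring.

What else has to change? The five-membered ring runs C3, C6, C2, C1, C9. On the left, C3 carries the methyl group and the formyl group, whose carbon is C7, and C9 carries the chlorophenyl group. On the right, C9 carries both the chlorophenyl group and the formyl group, and the methyl group remains on C3. The double bonds of the ring shift as well: C3-C6 rises to a double bond and C1-C2 rises to a double bond, while C9-C1 and C2-C6 each drop to a single bond.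

How high is the pass for the formyl carbon on its way from C3 to C9? The saddle point and the minima on both sides were optimised at B3LYP-D3(BJ)/def2-SVP, the geometry's own level. Throughout, energies are given in electronic energy at B3LYP-D3(BJ)/def2-SVP in the gas phase, unless something else is named, and a barrier is counted from the reactant at its lowest located minimum. For this shift the calculation finds a barrier in electronic energy above the reactant at its lowest located minimum at B3LYP-D3(BJ)/def2-SVP in the gas phase that comes to 17.0 kcal/mol.

What do other levels give for this saddle point? Each of them is a single point on the structures just named. The first single point yields a barrier in electronic energy above the reactant at its lowest located minimum at B3LYP-D3(BJ)/def2-TZVP//B3LYP-D3(BJ)/def2-SVP in the gas phase that comes to 16.9 kcal/mol. The second, which has the basis set of the geometry's own level, yields a barrier in electronic energy above the reactant at its lowest located minimum at ωB97X-D/def2-SVP//B3LYP-D3(BJ)/def2-SVP in the gas phase that comes to 17.8 kcal/mol. The third brings a barrier in electronic energy above the reactant at its lowest located minimum at ωB97X-D/6-311+G(d,p)//B3LYP-D3(BJ)/def2-SVP in the gas phase that comes to 17.7 kcal/mol.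

What separates the two ends of the step? The geometry's own level assigns the step a 4.9 kcal/mol reaction energy in electronic energy between the separate, relaxed molecules of the two sides at B3LYP-D3(BJ)/def2-SVP in the gas phase. The first single point yields a 4.9 kcal/mol reaction energy in electronic energy between the separate, relaxed molecules of the two sides at B3LYP-D3(BJ)/def2-TZVP//B3LYP-D3(BJ)/def2-SVP in the gas phase. The second yields a 4.0 kcal/mol reaction energy in electronic energy between the separate, relaxed molecules of the two sides at ωB97X-D/def2-SVP//B3LYP-D3(BJ)/def2-SVP in the gas phase. The third brings a 4.0 kcal/mol reaction energy in electronic energy between the separate, relaxed molecules of the two sides at ωB97X-D/6-311+G(d,p)//B3LYP-D3(BJ)/def2-SVP in the gas phase.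

How large is each shift of the barrier against the geometry's own level? Taking the levels in the same order, going from B3LYP-D3(BJ)/def2-SVP to B3LYP-D3(BJ)/def2-TZVP//B3LYP-D3(BJ)/def2-SVP, in electronic energy in the gas phase, moves the barrier, counted from the reactant at its lowest located minimum, by 0.1 kcal/mol, which counts as about the same. Next, going from B3LYP-D3(BJ)/def2-SVP to ωB97X-D/def2-SVP//B3LYP-D3(BJ)/def2-SVP, in electronic energy in the gas phase, moves the barrier, counted from the reactant at its lowest located minimum, by 0.8 kcal/mol, which counts as about the same. Last, going from B3LYP-D3(BJ)/def2-SVP to ωB97X-D/6-311+G(d,p)//B3LYP-D3(BJ)/def2-SVP, in electronic energy in the gas phase, moves the barrier, counted from the reactant at its lowest located minimum, by 0.6 kcal/mol, which counts as about the same.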